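`N#CC/[CH:3]=[CH:8]/[CH2:5][B:7](Cl)Cl>>N#CC[C@H:3]([CH:8]=[CH2:5])[B:7](Cl)Cl`

`CC(=O)c1ccc(/[CH:3]=[CH:8]/[CH2:5][B:7](Cl)Cl)cc1>>CC(=O)c1ccc([C@H:3]([CH:8]=[CH2:5])[B:7](Cl)Cl)cc1`

The pair shown is made of two reactions of a single class: each time, from left to right as drawn, a 1,3-borotropic shift of an allylboron compound.

Both reactions share one chain of atoms: the boron atom B7, which carries two chlorine atoms, and the three carbons C5, C8 and C3. On the left-hand side of the cyanomethyl member and of the 4-acetylphenyl member alike, B7 is bonded to the methylene carbon C5, and a carbon-carbon double bond joins C8 to C3. On the right-hand side of each, C3 is a stereocentre bearing the boron atom, and C5 is the methylene end of a terminal double bond. The right-hand side has the new bond B7-C3, and B7-C5 is lost. C5-C8 rises to a double bond, and C8-C3 drops to a single bond.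

The one group that is changed is the group on C3, an atom whose bonds change. On the left-hand side it stands on a carbon of the double bond, and on the right-hand side it stands on the carbon bonded to B7. In the cyanomethyl member, a methylene carbon is bonded to C3 and carries the cyano group, one atom removed from C3. In the 4-acetylphenyl member, a benzene ring is bonded to C3 through one ring carbon, and the acetyl group stands on the opposite ring carbon.

For both members the reaction energy is taken between the reactant and the product, each at its lowest located minimum, right-hand side less left-hand side; the reaction energies compared come from the single level B3LYP-D3(BJ)/def2-SVP, for the gas phase; lower means further towards the negative; at 1.0 kcal/mol or less apart, two reaction energies are too close to call; the structures of reactants and products were optimised once, at B3LYP-D3(BJ)/def2-SVP, and their harmonic frequencies come from that level too; the zero-point-corrected energy of a molecule is its electronic energy together with what its harmonic vibrations hold at absolute zero.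

For the reaction energy in electronic energy the calculation returns 1.7 kcal/mol for the cyanomethyl member and 6.2 kcal/mol for the 4-acetylphenyl member; the cyanomethyl member's reaction energy is the lower of the two, by 4.5 kcal/mol.

In the zero-point-corrected energy the cyanomethyl member shows a reaction energy of 1.9 kcal/mol, the 4-acetylphenyl member one of 5.9 kcal/mol; the cyanomethyl member's reaction energy is the lower of the two, by 4.0 kcal/mol.

Subtracting the cyanomethyl member's reaction energy from the 4-acetylphenyl member's gives the energy of a formal exchange: the 4-acetylphenyl member's reaction forwards, the cyanomethyl member's backwards.

Between electronic energy and the zero-point-corrected energy the shifts in reaction energy are +0.2 kcal/mol for the cyanomethyl member, -0.3 kcal/mol for the 4-acetylphenyl member; the difference between the two changes by 0.5 kcal/mol, from +4.5 kcal/mol to +4.0 kcal/mol.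

For this class the count runs over 128 pairs, which draw on 93 reactions: 0.4 kcal/mol is the median size of a difference's change, 0.2 kcal/mol that of a reaction energy's shift; in eight pairs out of ten the change is 0.5 kcal/mol or less; a lower member can be named in electronic energy in 103 pairs: in the zero-point-corrected energy the same member is lower in 102, the other in none, and the call is too close in 1; this pair was itself counted for the class.

In the case of one more pair from this class, the difference in the zero-point-corrected energy can be put equal to the one in electronic energy, a rule that is off by 0.5 kcal/mol or less eight times out of ten; the lower member stays the lower in 102 of 103 pairs that can be ranked; in this class one reaction energy alone shifts no more than a difference changes: 0.2 kcal/mol against 0.4 kcal/mol in the median; what is measured is the change of the kind of energy, not the error of the harmonic treatment.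

This pair: a change of 0.5 kcal/mol in the difference, within the 0.5 kcal/mol that covers eight pairs in ten; and the cyanomethyl member keeps the lower reaction energy from electronic energy to the zero-point-corrected energy.

How often such an estimate holds was counted on some computed cases of the class; for further cases it may hold less often.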